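`C/C(C1OCCO1)=[C:4]1/[CH2:5][C:2](=O)[O:9]1`

The bonds to watch are C5-C2 and O9-C4, and the board carries them in the reaction as drawn: `C/C(C1OCCO1)=[C:4]1/[CH2:5][C:2](=O)[O:9]1>>CC(C1OCCO1)=[C:4]=[CH2:5].O=[C:2]=[O:9]`. Both of them break, and no new bond forms between atoms that were apart. The ring in the reactant has four atoms, C4, C5, C2 and O9, and the two breaking bonds lie on opposite sides of it. C5-C4 rises to a double bond. C2-O9 rises to a double bond. C2 already holds its carbonyl oxygen, so it leaves with O9 as a small molecule of its own. C4 keeps its double bond to the carbon outside the ring, and that carbon carries a methyl group and a five-membered ring with two oxygens, both of which simply ride along.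

As drawn, from left to right, this step is a loss of carbon dioxide from a 4-alkylidene beta-lactone to an allene.

So what do we want to know? How high is the saddle point on the way out? From where do we count that height? And how far does the number move when we keep the geometries and change the level, or add a continuum medium?

We settle the terms before any energy: barriers are counted from the reactant at its lowest located minimum; unless something else is named they are given in electronic energy, in the gas phase, at ωB97M-V/def2-TZVP//B3LYP-D3(BJ)/def2-SVP. For this step the calculation gives a 50.4 kcal/mol barrier in electronic energy above the reactant at its lowest located minimum at ωB97M-V/def2-TZVP//B3LYP-D3(BJ)/def2-SVP in the gas phase.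

One molecule enters the step, which leaves us no partners to separate. The path has its own starting point too, and there we read a 50.4 kcal/mol barrier in electronic energy above the minimum at the reactant end of the path at ωB97M-V/def2-TZVP//B3LYP-D3(BJ)/def2-SVP in the gas phase.

Now we hold the structures still and change the level. The barrier in electronic energy above the reactant at its lowest located minimum in the gas phase, always with the saddle point and the minima on both sides as optimised at B3LYP-D3(BJ)/def2-SVP, comes to 46.4 kcal/mol at B3LYP-D3(BJ)/def2-SVP, 42.3 kcal/mol at B3LYP-D3(BJ)/def2-TZVP, 51.4 kcal/mol at M06-2X/def2-TZVP, 50.1 kcal/mol at ωB97X-D/def2-TZVP and 50.4 kcal/mol at ωB97M-V/def2-TZVP. Each of those entries can be set against the level of the geometries themselves, so we take them one at a time. To begin with, set against B3LYP-D3(BJ)/def2-SVP, B3LYP-D3(BJ)/def2-TZVP//B3LYP-D3(BJ)/def2-SVP lowers the barrier, counted from the reactant at its lowest located minimum, by 4.1 kcal/mol, both in electronic energy in the gas phase. Next, set against B3LYP-D3(BJ)/def2-SVP, M06-2X/def2-TZVP//B3LYP-D3(BJ)/def2-SVP raises the barrier, counted from the reactant at its lowest located minimum, by 5.0 kcal/mol, both in electronic energy in the gas phase. Then, set against B3LYP-D3(BJ)/def2-SVP, ωB97X-D/def2-TZVP//B3LYP-D3(BJ)/def2-SVP raises the barrier, counted from the reactant at its lowest located minimum, by 3.7 kcal/mol, both in electronic energy in the gas phase.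

Last come the continuum media, with two models for each of two solvents. For the first solvent, going from the gas phase to a conductor-like polarizable continuum model of acetonitrile at B3LYP-D3(BJ)/def2-SVP, in electronic energy, lowers the barrier, counted from the reactant at its lowest located minimum, by 4.0 kcal/mol, and going from the gas phase to the SMD (solvation model based on density) continuum model of acetonitrile at B3LYP-D3(BJ)/def2-SVP, in electronic energy, lowers the barrier, counted from the reactant at its lowest located minimum, by 3.5 kcal/mol. For the second, going from the gas phase to a conductor-like polarizable continuum model of toluene at B3LYP-D3(BJ)/def2-SVP, in electronic energy, lowers the barrier, counted from the reactant at its lowest located minimum, by 2.1 kcal/mol, and going from the gas phase to the SMD (solvation model based on density) continuum model of toluene at B3LYP-D3(BJ)/def2-SVP, in electronic energy, lowers the barrier, counted from the reactant at its lowest located minimum, by 1.7 kcal/mol.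

Where does the step lead? The path ends at a reaction energy of -0.9 kcal/mol in electronic energy between the minima at the two ends of the path at B3LYP-D3(BJ)/def2-SVP in the gas phase. The same end point carries a reaction energy of 0.8 kcal/mol in electronic energy between the minima at the two ends of the path at ωB97M-V/def2-TZVP//B3LYP-D3(BJ)/def2-SVP in the gas phase.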